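The reaction as drawn is `O=C(NN(C)CC(=O)O)C[C@@H]([C@H](O)[C@@H](O)CN)[NH2+:10][C@](SCC)([O-:6])C.[nH:5]1[c:9](cccc1)=[O:4]>>C(S[C@@]([OH:6])(C)[NH:10][C@H]([C@H](O)[C@@H](O)CN)CC(NN(C)CC(=O)O)=O)C.c1cc[c:9]([OH:4])[n:5]c1`. The forecaster pictured the pyridone as a bifunctional shuttle between the two charged ends of the adduct. In the substrate, one tetrahedral carbon bears an ethylthio group, a methyl group, the negatively charged O6 and the positively charged N10, which carries H10. The pyridone is a six-membered ring in which N5 carries H5 and the neighbouring carbon C9 carries O4. Two bonds form, O6-H5 and H10-O4, and two break, N10-H10 and N5-H5. In the products, O6 is a hydroxyl oxygen bearing the former H5, N10 is a neutral nitrogen, and O4 bears the former H10, while N5 carries no hydrogen.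

The forecaster judged charge separation across a single carbon in the gas phase to be very costly. It reasoned that the alkoxide was a far stronger base than the pyridone nitrogen anion. Neutralising the charges should release much energy, more than enough to pay for the tautomer change in the pyridone. A strongly downhill step should have a low barrier. The forecaster reasoned that the alkoxide was the most powerful driving partner, so H5 should be largely delivered to O6 at the saddle. The O6-H5 distance should therefore be short. H10 should remain mostly attached to N10 and lean toward O4, so the H10-O4 distance should stay the longer of the two.

What happens here is a proton relay via 2-pyridone which converts a zwitterionic tetrahedral adduct into the neutral form. A neural network potential named OrbMol v2 supplied structures and energies. The zero is the starting minimum, in gas-phase free energy (1 atm, 298 K, low modes after Grimme); at the reactant end the molecules form a single complex. The calculation yields a 2.6 kcal/mol barrier. The blind forecast of 3.0 kcal/mol for the barrier turned out 0.4 kcal/mol too high. Between the reactants and the products, the computed balance is a -3.2 kcal/mol reaction energy from start to end of the path, the products lying together as one complex. The barrier starts from a single conformer and arrangement of the partners, and a lower one may exist.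

Turning to the geometry, the substrate brings an N10-H10 distance of 1.05 Å at the reactant end of the path and the pyridone brings an N5-H5 distance of 1.04 Å at the path's reactant end. On the product side stand an O6-H5 distance of 1.00 Å in the path's last minimum and an H10-O4 distance of 1.00 Å at the path's product end. For the two bonds that break, N10-H10 at the transition state, 1.10 Å, is shorter than N5-H5, 1.35 Å. Here and below, bond orders are of Wiberg's kind, by GFN2-xTB. Of the bonds that break, the saddle point carries an N10-H10 bond order of 0.68 in the transition state and an N5-H5 bond order of 0.36. Of the bonds that form, it carries an O6-H5 bond order of 0.51 and an H10-O4 bond order of 0.19. At the pyridone's carbon C9, the optimised structure shows an O4-C9 bond order of 1.35.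

As for the distances to the two oxygens, the transition state has O6-H5 measuring 1.16 Å in the transition state. The forecast of 1.15 Å for O6-H5 came out 0.01 Å too short. For H10, the saddle point has H10-O4 of length 1.49 Å at the transition state. The forecast of 1.40 Å for H10-O4 proved 0.09 Å too short. The potential was built to copy ωB97M-V with def2-TZVPD. The energy of the saddle point was lowered by three tenths of a kcal/mol, a correction fitted to DFT on steps of this kind. A hydrogen bond that is not drawn joins a hydroxyl hydrogen of the substrate to O6 at all three points. A hydrogen bond that is not drawn joins a hydrogen on nitrogen of the substrate to a hydroxyl oxygen of the substrate at the start.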